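How do I read this step from its structures, and what can it tell me about a further step of the same kind?

Let us begin with the groups at the reacting atoms. In `c1ccc([C:1]([CH:9]=[C:3]=[O:4])=[O:10])cc1`, a phenyl ring stands on C1, and C1 carries O10 as its ketone oxygen. Along the chain from C1 comes C9, which bears one hydrogen, and then C3, the ketene carbon, with O4 on it. In `FC[CH:6]=[O:7]`, the aldehyde carbon C6 carries one hydrogen and a fluoromethyl group, and O7 is its oxygen. The right-hand side is one molecule, `FC[C@@H:6]1[O:10][C:1](c2ccccc2)=[CH:9][C:3](=[O:4])[O:7]1`.

As drawn, from left to right, this step is a [4+2] cycloaddition of an alpha-oxoketene with a carbonyl compound to a 1,3-dioxin-4-one.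

Two bonds are new on the product side. O10-C6 forms between the ketone oxygen and the aldehyde carbon. C3-O7 forms between the ketene carbon and the aldehyde oxygen. The product holds a six-membered ring, with two oxygen atoms in it.

As drawn, no link between two atoms is gone; what changes in the old links is their drawn order. C6-O7 drops to a single bond, O10-C1 drops to a single bond, and C9-C3 drops to a single bond. C1-C9 rises to a double bond. C6 now has two oxygen neighbours, O10 and O7, beside its hydrogen and its fluoromethyl group, and the product is drawn with a defined configuration at that carbon. The phenyl ring now stands on a ring carbon, C1, at one end of the new double bond, and the hydrogen-bearing C9 stands at the other.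

Electronic energies in the gas phase are used throughout; by reaction energy is meant the difference between the separate, relaxed molecules of the two sides; both levels are run on one set of geometries, from B3LYP-D3(BJ)/def2-SVP.

This step's reaction energy is -35.9 kcal/mol at M06-2X/def2-TZVP and -33.5 kcal/mol at ωB97M-V/def2-TZVP; that is a shift of +2.4 kcal/mol.

In this class, with 473 steps counted, the same change of level shifts the reaction energy by +1.9 kcal/mol in the median, by +1.2 kcal/mol to +2.5 kcal/mol in eight of ten; among those counted, this step lies inside that span.

As to a further step of the class, the reaction energy at ωB97M-V/def2-TZVP is estimated as the one at M06-2X/def2-TZVP plus 1.9 kcal/mol; 0.7 kcal/mol is the margin, that span's farthest reach from its median; the margin is on the shift between the two levels alone, not on how accurate either level is.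

On this step: -35.9 kcal/mol plus 1.9 kcal/mol gives -34.0 kcal/mol; at ωB97M-V/def2-TZVP the calculation gives -33.5 kcal/mol, 0.5 kcal/mol away, inside the margin.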